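`C[C:7](=[CH2:3])[C-:1](C1CC1)[N+:4](C)=[CH2:8]>>C[C:7]1=[C:1](C2CC2)[N:4](C)[CH2:8][CH2:3]1`

`CCC[C-:1]([C:7](C)=[CH2:3])[N+:4](C)=[CH2:8]>>CCC[C:1]1=[C:7](C)[CH2:3][CH2:8][N:4]1C`

Taken from left to right as drawn, each of the two reactions is a 1,5-electrocyclisation of a C-vinyl azomethine ylide.

The cyclopropyl member and the propyl member share one skeleton and one set of bond changes. On the left-hand side of each stands an open-chain ylide. C3, a terminal methylene carbon, is double-bonded to C7, which carries a methyl group and is joined to C1. C1 bears the formal negative charge and is joined to N4. N4 bears the formal positive charge and a methyl group, and is double-bonded to C8, a second terminal methylene carbon. On the right-hand side of each stands a neutral five-membered ring with one nitrogen in it. Its atoms run C7, C1, N4, C8, C3 and back to C7. C8-C3 forms and closes this ring. C1-C7 rises to a double bond. N4-C8 drops to a single bond, and C7-C3 drops to a single bond. The two double bonds of the left-hand side and its two formal charges are gone. The one group that is changed sits on C1, an atom of C1-C7, on both sides: a cyclopropyl group in the cyclopropyl member, a propyl group in the propyl member. From C1, N4 stands between the group and C8, and C7 stands between the group and C3.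

The four numbers rest on the structures optimised at B3LYP-D3(BJ)/def2-SVP, on which the harmonic frequencies are computed at the same level; reaction energies are ranked with their signs, the more negative being the lower, and not ranked at 1.0 kcal/mol or less apart; the reaction energies compared come from the single level B3LYP-D3(BJ)/def2-SVP, for the gas phase; both reaction energies are defined alike: the difference between the reactant and the product, each at its lowest located minimum, with the left-hand side subtracted; each free energy is that of ideal gases at 1 atm and 298.15 K.

The cyclopropyl member has a reaction energy of -43.6 kcal/mol in electronic energy, the propyl member one of -45.6 kcal/mol, so that the propyl member lies 2.0 kcal/mol lower.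

The cyclopropyl member's reaction energy in free energy amounts to -40.9 kcal/mol, the propyl member's to -43.3 kcal/mol; the propyl member's reaction energy is the lower of the two, by 2.4 kcal/mol.

Subtracting the cyclopropyl member's reaction energy from the propyl member's gives the energy of a formal exchange: the propyl member's reaction forwards, the cyclopropyl member's backwards.

As the kind of energy changes, the cyclopropyl member's reaction energy shifts by +2.7 kcal/mol, the propyl member's by +2.3 kcal/mol; the difference reads -2.0 kcal/mol in electronic energy and -2.4 kcal/mol in free energy and so changes by 0.4 kcal/mol.

Within the class (154 counted pairs from 112 reactions), one reaction energy shifts by 2.7 kcal/mol and a pair's difference by 0.3 kcal/mol (median sizes); in eight pairs out of ten the difference changes by 0.8 kcal/mol at most; a lower member can be named in electronic energy in 132 pairs: in free energy the same member is lower in 125, the other in none, and the call is too close in 7; the pairs counted for the class include this pair.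

On a further pair from this class, take the difference in free energy to be its value in electronic energy: within 0.8 kcal/mol of that value eight times out of ten; of the 132 ranked pairs the ranking survives in 125; single reaction energies are shifted at least twice as much, 2.7 kcal/mol against 0.3 kcal/mol in the median; whether the harmonic treatment is right in itself, these counts do not say.

Held against that rule, this pair's difference changes by 0.4 kcal/mol, within the rule's 0.8 kcal/mol; and the propyl member keeps the lower reaction energy from electronic energy to free energy.

How often such an estimate holds was counted on some computed cases of the class; for further cases it may hold less often.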